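`C[C:2](=O)[O:4]/[C:5](C)=[N:6]/C1CCC1>>C[C:2](=O)[N:6](C1CCC1)[C:5](C)=[O:4]`

`COC/[N:6]=[C:5](\C)[O:4][C:2](C)=O>>COC[N:6]([C:5](C)=[O:4])[C:2](C)=O`

The two reactions shown share their class: either one, taken from left to right as drawn, is a Mumm rearrangement.

Notes to self: the cyclobutyl member and the methoxymethyl member share the whole reacting core, labels included. On the left-hand side of each, an acetyl group with C2 as its carbonyl carbon is attached through O4 to C5. C5 also carries a methyl group and a double bond to N6, and N6 carries the one group that varies. On the right-hand side of each, N6 holds two acetyl groups: one has C2 as its carbonyl carbon, the other has C5 as its carbonyl carbon and O4 as its carbonyl oxygen. Bond changes, told once for both members: N6-C2 is a new bond and O4-C2 is lost. C5-O4 rises to a double bond, and C5-N6 drops to a single bond. The changed group is the substituent on N6, on both sides of each reaction. N6 is an atom whose bonds change, so the group stands directly on the reacting core. The cyclobutyl group is attached through a ring carbon. The methoxymethyl group is attached through its methylene carbon, with the methoxy oxygen one atom further off.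

For both members the reaction energy is taken between the reactant and the product, each at its lowest located minimum, right-hand side less left-hand side; at neither level is a structure relaxed again: reactants and products stand as optimised at B3LYP-D3(BJ)/def2-SVP; which member has the lower, that is the more negative, reaction energy is said only for differences above 1.0 kcal/mol; gas phase and electronic energy are common to the four reaction energies.

The cyclobutyl member has a reaction energy of -12.7 kcal/mol at M06-2X/def2-TZVP, the methoxymethyl member one of -17.4 kcal/mol, so that the methoxymethyl member lies 4.7 kcal/mol lower.

The cyclobutyl member's reaction energy at ωB97M-V/def2-TZVP amounts to -12.9 kcal/mol, the methoxymethyl member's to -17.6 kcal/mol: the methoxymethyl member is lower in reaction energy by 4.7 kcal/mol.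

Run the methoxymethyl member's reaction forwards and the cyclobutyl member's backwards, on paper: the energy of that exchange is the methoxymethyl member's reaction energy less the cyclobutyl member's.

As the level changes, the cyclobutyl member's reaction energy shifts by -0.2 kcal/mol, the methoxymethyl member's by -0.2 kcal/mol: the difference stays at -4.7 kcal/mol, the same to the tenth.

For 136 pairs from 109 reactions of the class, signs aside, the median is 0.3 kcal/mol for a reaction energy's shift and 0.2 kcal/mol for a difference's change, and 1.0 kcal/mol bounds the change in eight pairs out of ten; 103 pairs can be ranked at M06-2X/def2-TZVP, and at ωB97M-V/def2-TZVP the ranking is unchanged in 102, reversed in none and lost, as too close, in 1; this pair is part of that count.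

In the case of one more pair from this class, take the difference as it stands at M06-2X/def2-TZVP and use that value at ωB97M-V/def2-TZVP: eight pairs out of ten stay within 1.0 kcal/mol; in 102 of the 103 ranked pairs the lower member stays the same; one reaction energy alone shifts by 0.3 kcal/mol in the median, more than the 0.2 kcal/mol of a difference but short of double; the counts compare one setting with the other and give no verdict on either level.

The rule holds exactly here: the difference is the same to the tenth at both settings; the ranking is the same both times: the methoxymethyl member lies lower at M06-2X/def2-TZVP and at ωB97M-V/def2-TZVP.

How often such an estimate holds was counted on some computed cases of the class; for further cases it may hold less often.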